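Let us start from the drawing. What stands on the reacting atoms of acetyl isocyanate, `CC(=O)[N:9]=[C:2]=O`? N9 carries an acetyl group and no hydrogen, and it is double-bonded to C2, which carries a doubly bonded oxygen. And the partner, formaldehyde, `O=[CH2:3]`? C3 carries a doubly bonded oxygen and two hydrogens, one of them named H3. You can see the whole step here: `CC(=O)[N:9]=[C:2]=O.O=[CH2:3]>>CC(=O)[NH:9][C:2](=O)[CH:3]=O`. In this step, as in every member of its class, a carbon-carbon bond forms, a hydrogen-nitrogen bond forms, a carbon-hydrogen bond breaks and a carbon-nitrogen double bond becomes a single bond; the members are steps that start from two molecules, all from a public data set and recomputed here. The sorting looks at the changing bonds and at which of them share an atom, at nothing beyond in the molecules; the members hold up to 10 non-hydrogen atoms.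

Which named atoms does that concern? The new carbon-carbon bond is C2-C3, between the carbon of the isocyanate group and the carbon of formaldehyde. C3-H3 breaks, and N9-H3 forms. N9-C2 drops to a single bond. At the saddle point, C2, C3, H3 and N9 form a ring of four atoms. And the product, `CC(=O)[NH:9][C:2](=O)[CH:3]=O`? N9 now bears the former H3 beside its acetyl group and C2; C2 bears C3, and C3 is an aldehyde carbon with one hydrogen.

The geometries come from B3LYP-D3(BJ)/def2-SVP; the barriers, electronic energies in the gas phase, count from the separated molecules. The barrier of this step: 70.9 kcal/mol at M06-2X/def2-TZVP; 70.3 kcal/mol at ωB97M-V/def2-TZVP; the move, -0.6 kcal/mol. Eight of ten of the 76 steps of its class computed alike show a move between -1.6 kcal/mol and +0.5 kcal/mol, with a median of -0.9 kcal/mol: this step lies inside that span. The class's median move, -0.9 kcal/mol, is smaller than the allowance, so it is the allowance that counts; the barrier at ωB97M-V/def2-TZVP of a next step computed alike is estimated by its barrier at M06-2X/def2-TZVP with the class's median added, give or take 1.4 kcal/mol: the sum lay that near in eight of ten or more of the steps counted. This step's own two misses: 0.6 kcal/mol with nothing added, 0.3 kcal/mol with the median added (70.0 kcal/mol against 70.3 kcal/mol); the second is within the allowance. The 76 steps counted include this step.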